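The forecaster thought of a Wolff rearrangement on seeing this diazo ketone. Let us put it on the board and go slowly. We start from `COC(=O)C[CH2:6][C:2](=O)[CH:9]=[N+:8]=[N-:5]` and arrive at the ketene `COC(=O)C[CH2:6][CH:9]=[C:2]=O` and dinitrogen, `[N:8]#[N:5]`. C2 is the carbonyl carbon, and C9 carries the diazo nitrogens. C6 is a methylene joined through a second methylene to the methyl ester. Two bonds break, C6-C2 and C9-N8, and one forms, C6-C9. C2-C9 rises to a double bond, and N8-N5 to a triple bond.

The forecaster reasoned that these events would be coupled. Loss of dinitrogen should lead and the migration should lag. The forecaster reasoned that dinitrogen would leave with little electronic penalty, so C9-N8 should be much extended at the transition state. The forecaster expected C6-C2 to have only begun to lengthen there, since the methylene would need an electron hole at C9 before it could move. For the barrier, the forecaster reasoned that the ground state would have to twist and partly give up the conjugation of the diazo group with the ketone. It reasoned that the ester was too remote to matter, so C6 should migrate as an ordinary alkyl group with no further activation. The forecaster concluded that one bond far along and one barely started would average out to a central transition state.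

Now to the calculation, and we begin with the bond from C9 to N8. In the calculation we find a C9-N8 distance of 1.31 Å at the reactant end of the path, and then a C9-N8 distance of 2.23 Å at the transition state. The forecast of 2.05 Å for C9-N8 was 0.18 Å too short.

Now the bond from C6 to C2. The optimised structures carry a C6-C2 distance of 1.53 Å at the reactant end of the path, and then a C6-C2 distance of 1.60 Å at the transition state. The forecast of 1.68 Å for C6-C2 was 0.08 Å too long, which counts as a hit.

The new bond from C6 to C9 shows a C6-C9 distance of 2.22 Å, and then a C6-C9 distance of 1.51 Å at the product end of the path.

Let us count electrons between the atoms. The charges are IAO charges and the bond orders are of Wiberg's kind, in the IAO basis, at B3LYP-D3(BJ)/def2-SVP. The bond order of C9-N8 at the transition state, 0.20, is smaller than that of C6-C2, 0.80. Between C2 and C9 the calculation has a C2-C9 bond order of 1.37 at the transition state, and the two nitrogens have an N8-N5 bond order of 2.96. C9-N8 has covered 86% of the way to its product bond order. C6-C2 has covered 18% of the way to its product bond order, and C6-C9 has covered 17% of the way to its product bond order. The three forming and breaking bonds have made 40% of their change in bond order on average. As for its place along the path, the blind forecast that the transition state would be central holds: the transition state is central.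

That leaves the energies. Unless something else is named, an energy here is an electronic energy at ωB97M-V/def2-TZVP on geometries from B3LYP-D3(BJ)/def2-SVP in the gas phase, and a barrier is counted from the minimum at the reactant end of the path. For the whole step we arrive at a reaction energy in electronic energy between the minima at the two ends of the path at ωB97M-V/def2-TZVP//B3LYP-D3(BJ)/def2-SVP in the gas phase that comes to -32.6 kcal/mol. Standing between the diazo ketone and the ketene is a barrier in electronic energy above the minimum at the reactant end of the path at ωB97M-V/def2-TZVP//B3LYP-D3(BJ)/def2-SVP in the gas phase that comes to 33.4 kcal/mol. The blind forecast of 28.0 kcal/mol for the barrier in electronic energy above the minimum at the reactant end of the path at ωB97M-V/def2-TZVP//B3LYP-D3(BJ)/def2-SVP in the gas phase was 5.4 kcal/mol too low.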